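An ethyl carbon hopping over an amidine frame: that, the forecaster thought, is what these structures show. I write the step down before I go further: `C/[N:4]=[C:2](\N)[CH:9](O)[CH2:6]C>>C[N:4](/[C:2](N)=[CH:9]\O)[CH2:6]C`. The reactant is `CCC(O)/C(N)=N/C`. The product is `CCN(C)/C(N)=C\O`.

I read the drawing myself. In the reactant C6 is bonded to C9, the carbon that bears the hydroxyl group. In the product C6 is bonded to N4. C9-C6 breaks. C6-N4 forms. C9-C2 rises to a double bond. C2-N4 drops to a single bond. The reacting atoms C6, C9, C2 and N4 make a ring of four at the saddle point.

Now the forecaster's reasoning. It reasoned that C6 would have to bridge its old and its new partner in a four-centre arrangement. The forecaster argued that the migrating group offers no lone pair and no pi system to support such bridging. Both partial bonds should then be long and weak, it thought. The forecaster assumed that a good part of the old bond's energy would be spent before the new bond pays anything back. The amino groups on C2 and the hydroxyl group on C9 were expected to help only at the margin. The barrier was expected to be set by that unsupported bridging.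

On position, the forecaster judged the broken and the made bond to be of like strength. It thought the overall energy change would be small. The saddle point should therefore be central, with C6 expected to be roughly as far from one partner as from the other.

I turn to the geometry. The calculation gives lengths of 2.05 Å for C6-N4 and 2.44 Å for C9-C6 at the transition state.

I want bond orders next, and I fix the terms: bond orders are Wiberg bond orders in the IAO basis and charges are IAO charges, at B3LYP-D3(BJ)/def2-SVP on the data set's geometries. The calculation gives a C6-N4 bond order of 0.42 at the transition state and a C9-C6 bond order of 0.41. The frame of the ring shows a C9-C2 bond order of 1.10 and a C2-N4 bond order of 1.53. On how far each has changed: C6-N4 has made 42% of its change in bond order, and C9-C6 has made 59% of its change in bond order. For the pair as a whole, the two forming and breaking bonds have made 51% of their change in bond order on average.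

Now I need energies. The convention: the level is B3LYP-D3/TZVP in the gas phase and the energies are given in electronic energy, unless something else is named; a barrier is counted from the reactant as the data set optimised it on its own. The RGD1 data set gives the energies, at B3LYP-D3/TZVP; ours, on the set's geometries, are the bond orders and charges, at B3LYP-D3(BJ)/def2-SVP; the set assigned the saddle point to this reaction with a trained classifier, and it reports no path followed from it at a DFT level.

How high is the climb? The calculation gives a 101.2 kcal/mol barrier in electronic energy at B3LYP-D3/TZVP in the gas phase (above the reactant as the data set optimised it on its own). Between the two sides it gives a reaction energy of 23.4 kcal/mol in electronic energy at B3LYP-D3/TZVP in the gas phase (between the molecules of the two sides, each as the data set optimised it on its own). At this level the calculation gives a larger overall energy change than the small one that was forecast. For the way back it gives a reverse barrier of 77.7 kcal/mol in electronic energy at B3LYP-D3/TZVP in the gas phase (above the product as the data set optimised it on its own).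

I go through the items one by one. On the new bond to nitrogen: the blind forecast of 2.12 Å for C6-N4 at the transition state is 0.07 Å longer than the calculated value and counts as a hit. On the old bond between the carbons: the forecast of 2.20 Å for C9-C6 is 0.24 Å shorter than the calculated value. On where the saddle point lies: the blind forecast that the transition state would be central holds: this is a central transition state. On the barrier: the blind forecast of 62.0 kcal/mol for the barrier in electronic energy at B3LYP-D3/TZVP in the gas phase (above the reactant as the data set optimised it on its own) lies 39.2 kcal/mol under the calculated value.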